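`O=[N+]([O-])c1cccc([C@H:2]([CH:1]=[CH2:4])[S:6][C:9]#[N:7])c1`

Notes to self on this one. Six atoms make up the ring in which the bonds change: C2, C1, C4, N7, C9 and S6, in that order around it. The reaction as drawn: `O=[N+]([O-])c1cccc([C@H:2]([CH:1]=[CH2:4])[S:6][C:9]#[N:7])c1>>O=[N+]([O-])c1cccc(/[CH:2]=[CH:1]/[CH2:4][N:7]=[C:9]=[S:6])c1`. As drawn, from left to right, this step is a [3,3]-sigmatropic rearrangement of an allylic cyanate or thiocyanate to an isocyanate or isothiocyanate.

Reading the left side: C2 carries the aryl ring with its nitro group, a hydrogen, the sulfur S6 and the vinyl carbon C1. C1 is double-bonded to the methylene end C4. S6 is joined to C9, and C9 is triple-bonded to N7: a cyano group on sulfur. On the right side C2 and C1 are the alkene carbons, C4 is a methylene carbon bonded to N7, and the chain N7, C9, S6 is drawn with two double bonds. C9 stays bonded to both S6 and N7 on both sides. The stereocentre at C2 is gone on the right, where the new alkene is drawn trans.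

Going through the drawn changes one at a time: N7-C4 forms. S6-C2 breaks. C2-C1 rises to a double bond. C1-C4 drops to a single bond. C9-S6 rises to a double bond. N7-C9 is drawn triple on the left and double on the right.

Now for the path, which needs two conventions. Bond orders are Wiberg bond orders in the IAO basis. Unless something else is named, an energy here is an electronic energy at B3LYP-D3(BJ)/def2-SVP in the gas phase, and a barrier is counted from the minimum at the reactant end of the path.

The two bonds to keep an eye on are N7-C4 and S6-C2. The point at 2% of the stretch of the path in which the bonds change has an electronic energy at B3LYP-D3(BJ)/def2-SVP in the gas phase of 4.1 kcal/mol above the minimum at the reactant end of the path, with 2.93 Å for N7-C4 (bond order 0.02), 2.02 Å for S6-C2 (0.79).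

Where does the transition state lie? The transition state lies at 49% of the stretch of the path in which the bonds change. How high is the climb to it? The calculation gives a barrier above the minimum at the reactant end of the path, in electronic energy at B3LYP-D3(BJ)/def2-SVP in the gas phase that comes to 12.2 kcal/mol, and right beside it stands a barrier above the minimum at the reactant end of the path, in electronic energy at ωB97M-V/def2-TZVP//B3LYP-D3(BJ)/def2-SVP in the gas phase that comes to 22.6 kcal/mol.

Now back to the atoms S6, C2, N7 and C4. The point at 50% of the stretch of the path in which the bonds change has an electronic energy at B3LYP-D3(BJ)/def2-SVP in the gas phase of 12.2 kcal/mol above the minimum at the reactant end of the path, with 2.23 Å for N7-C4 (bond order 0.25), 2.66 Å for S6-C2 (0.28). At 50% of that stretch the path is not yet at its end: the energy there lies 28.9 kcal/mol above the minimum at the product end of the path. Overall, the calculation finds a reaction energy of -16.7 kcal/mol between the minima at the two ends of the path, in electronic energy at B3LYP-D3(BJ)/def2-SVP in the gas phase.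

Do S6-C2 and N7-C4 change together or one after the other? Along the path S6-C2 changes before N7-C4. By what point of the stretch has each of them made half of its change? S6-C2 has made half of its change by 34% of the stretch of the path in which the bonds change, and N7-C4 has made half of its change by 64% of that stretch. Which of the two is further along at the transition state? S6-C2 is further along than N7-C4 at the transition state. Along the path the bonds change in one stage. How far have the bond changes come at the transition state? Judged by how far the bond changes have come at the transition state, 46% on average (under 40% early, over 60% late), the transition state is central; the per cent of the stretch says where it lies on the way, which is another measure. B3LYP-D3(BJ)/def2-SVP puts this step's reaction energy too low: on the same geometries ωB97M-V/def2-TZVP gives -7.6 kcal/mol.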